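What sits at the reacting atoms, as drawn in `CC/[C:2]([N:9]=[N+:6]=[N-:1])=[N:5]\C>>CC[c:2]1[n:9][n:6][n:1][n:5]1C`: C2 carries an ethyl group, N5 carries a methyl group, and N9 is the inner nitrogen of the azide chain attached to C2. The step drawn here, read from left to right, is an azide-tetrazole ring closure.

Reactant first, for my own reference. It is an open chain with no ring anywhere. C2 is an imine carbon, with a double bond to N5 and single bonds to N9 and to the methylene carbon of the ethyl group. The azide chain runs from N9 through N6 to N1, with double bonds drawn along it, a formal plus charge on N6 and a formal minus charge on N1. N1 is the terminal nitrogen and bears no substituent. The double bond between C2 and N5 is drawn with a defined geometry: the methyl group on N5 stands on the same side as the ethyl group on C2, across from the azide chain.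

Now the changes. One new bond appears: N5-N1 forms, joining the imine nitrogen to the terminal azide nitrogen. C2-N9, a single bond in the reactant, gains double-bond character. N5-C2 drops to a single bond, and so does N9-N6. N6-N1 is drawn as a double bond in the reactant, and N1 is the atom that takes the new bond. No atom enters or leaves, so reactant and product are isomers.

The product is new by its ring: five-membered, one carbon and four nitrogens, drawn with no formal charges. In that ring C2 bears the ethyl group and N5 bears the methyl group.

Both barriers are electronic energies in the gas phase, counted from the reactant at its lowest located minimum, on geometries from B3LYP-D3(BJ)/def2-SVP. -0.7 kcal/mol: by so much this step's barrier moves from B3LYP/def2-SVP, 14.2 kcal/mol, to B3LYP-D3(BJ)/def2-SVP, 13.5 kcal/mol. The 355 steps of its class computed alike show -0.6 kcal/mol in the median for that change, eight of ten between -1.0 kcal/mol and -0.5 kcal/mol: this step lies inside that span. What to allow for on a next step of this class computed alike: 0.4 kcal/mol around the barrier at B3LYP/def2-SVP with the class's median added, as in eight of ten or more of these steps. On this step itself 14.2 kcal/mol with the median added gives 13.6 kcal/mol, 0.1 kcal/mol from the 13.5 kcal/mol at B3LYP-D3(BJ)/def2-SVP: within that allowance.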